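`CO[C:2](=[CH2:5])[N-:3][N+:7]#[C:4]C`

The methoxy group on C2 and the methyl group on C4 are the two substituents beside the reacting atoms of `CO[C:2](=[CH2:5])[N-:3][N+:7]#[C:4]C>>CO[C:2]1=[N:3][N:7]=[C:4](C)[CH2:5]1`. The step drawn here, read from left to right, is a 1,5-electrocyclisation of an N-vinyl nitrile imine.

What lies between those two groups in the reactant? Its backbone is an open chain of five atoms in the order C5, C2, N3, N7, C4. C5 is a methylene end, bearing two hydrogens and joined by a double bond to C2. C2 carries the methoxy oxygen and is joined by a single bond to N3. N3 bears a formal negative charge, and its neighbour N7 a formal positive charge. N7 is joined to C4 by a triple bond, and the methyl group is the one other partner of C4.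

Where do the two ends of the chain meet? C5 and C4 are the ends, and the C4-C5 bond forms between them, so a ring closes. This is the one bond that forms in the step, and no bond breaks.

What becomes of the bonds already in the chain? C2-C5 drops to a single bond. N3-C2 rises to a double bond. C4-N7 is a triple bond in the reactant and a double bond in the product. N3-N7 is drawn as a single bond on both sides.

What is new in the product? The product, `CO[C:2]1=[N:3][N:7]=[C:4](C)[CH2:5]1`, is a neutral five-membered ring with its two nitrogens side by side. C5 remains a methylene, now bonded to two ring carbons, while C2 bears the methoxy group and C4 the methyl group, each on a carbon doubly bonded to nitrogen.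

Geometries from B3LYP-D3(BJ)/def2-SVP; on them electronic energies in the gas phase, barriers from the reactant at its lowest located minimum. This step's barrier is 15.6 kcal/mol at B3LYP-D3(BJ)/def2-SVP and 13.0 kcal/mol at ωB97M-V/def2-TZVP: it moves by -2.6 kcal/mol. Among the 100 steps of its class computed alike the median move is -3.4 kcal/mol; between -4.6 kcal/mol and -2.9 kcal/mol lie eight of ten: this step lies over the upper end of that span. In eight of ten or more of these steps the class's median, added to the barrier at B3LYP-D3(BJ)/def2-SVP, gave the barrier at ωB97M-V/def2-TZVP to within 1.2 kcal/mol: on a next step of the class computed alike allow for that much. For this step the sum is 12.2 kcal/mol and the barrier at ωB97M-V/def2-TZVP 13.0 kcal/mol: 0.8 kcal/mol apart, within the allowance; the allowance is the longer of the span's two sides, so a step beyond the span's nearer end can still lie within the allowance; with nothing added the two barriers lie 2.6 kcal/mol apart; this step is one of the 100 steps counted.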